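`COCC(COC)[S@H+:2][Si-:8](C)C`

Sulfur S2 carries a carbon that bears two methoxymethyl groups, and silicon Si8 carries two methyl groups: `COCC(COC)[S@H+:2][Si-:8](C)C>>COCC(COC)[S:2][SiH:8](C)C`. As drawn, from left to right, this step is a shift of a hydrogen from sulfur to silicon in the Lewis adduct of a silylene with a single thiol molecule, the second half of the insertion into the S-H bond, computed in the gas phase. Each methoxy oxygen lies three bonds from S2. In the reactant, S2 has three neighbours, namely that carbon, Si8 and H2, and it bears a formal positive charge. Si8 also has three neighbours, namely S2 and the two methyl carbons, and it bears a formal negative charge. The two formal charges stand on bonded atoms, and the molecule carries no net charge. No hydrogen is drawn on Si8 in the reactant. The bond S2-H2 breaks and the bond Si8-H2 forms, as H2 passes from S2 to Si8. In the product, S2 has two neighbours, that carbon and Si8. Si8 has four neighbours, namely S2, the former H2 and the two methyl carbons, and both atoms are formally neutral. Nothing was optimised in a solvent model: the gas-phase geometries are kept, and the energy in such a model is computed on them as they are; every barrier here is an electronic energy at B3LYP-D3(BJ)/def2-SVP; the zero of every barrier is the reactant at its lowest located minimum. The barrier of this step is 13.6 kcal/mol in the gas phase, 14.7 kcal/mol in a conductor-like polarizable continuum model of acetonitrile, and the shift is +1.1 kcal/mol. Among the steps counted for the class, 141 in all, this change of medium moves the barrier by +3.7 kcal/mol in the median; +2.8 kcal/mol to +4.6 kcal/mol covers eight of ten steps; this step belongs to those counted and lies below that span. As for a further step of this class, the barrier in the gas phase plus 3.7 kcal/mol serves as the estimate of the one in the conductor-like model of acetonitrile, plus or minus 0.9 kcal/mol, the farthest that the span runs from its median; the margin takes up the spread of the shift: how near a continuum model comes to a real solvent is another matter. For the step at hand, 13.6 kcal/mol plus 3.7 kcal/mol gives 17.3 kcal/mol, while the conductor-like model of acetonitrile gives 14.7 kcal/mol, so that 2.6 kcal/mol lies between the two, outside the margin; without the 3.7 kcal/mol of the rule the gap is 1.1 kcal/mol, the smaller of the two: here the 3.7 kcal/mol takes the estimate further off.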